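What sits on the left? In `C1CC[C:1](=[O+:6][BH3-:9])C1`, C1 is a carbon of a five-membered carbon ring and is double-bonded to O6. O6 has a formal plus charge and is bound to B9, which has a formal minus charge and carries three hydrogens, H9 among them.

What stands on the right? The molecule `C1CC[CH:1]([O:6][BH2:9])C1` is drawn without formal charges: a cyclopentane ring with an oxygen on C1, and on that oxygen a boron with two hydrogens.

As drawn, from left to right, this step is a hydride shift from boron to carbon in the Lewis adduct of a borane and a carbonyl compound.

Which bonds are new, and which are gone? H9-C1 forms and B9-H9 breaks. C1-O6 drops to a single bond.

What does the new bond give C1? On the left C1 bears no hydrogen, and on the right it bears the former H9.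

In this class one molecule becomes another; the two reaction energies told here are taken between the reactant and the product, each at its lowest located minimum, as the product side's energy less the reactant side's; the level is B3LYP-D3(BJ)/def2-SVP in the gas phase, for geometries and harmonic frequencies too; 298.15 K, every species an ideal gas at 1 atm.

In electronic energy the reaction energy is -29.8 kcal/mol, in free energy -27.7 kcal/mol: this step's correction comes to +2.1 kcal/mol.

This correction is made of +2.5 kcal/mol in zero-point energy and thermal enthalpy and -0.4 kcal/mol in the entropy term.

Taking every class together, over 14,077 computed steps in which one molecule becomes another, none larger than 26 non-hydrogen atoms, the corrections have their median at 0.0 kcal/mol; -1.7 kcal/mol to +2.8 kcal/mol holds four in five; where no class is known, nothing is added to the electronic reaction energy; keep a margin of 2.8 kcal/mol.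

In this class by itself 253 steps are counted: a median correction of +2.8 kcal/mol, with four in five from +1.7 kcal/mol to +3.7 kcal/mol; the step told here stands inside that range.

With the class known, add 2.8 kcal/mol to a further step's electronic reaction energy to get the one in free energy, with a margin of 1.1 kcal/mol, as far as that range reaches from the median; it is the correction's spread that the margin measures: how accurate the reaction energy is at this level is another matter.

On this step the coarser rule adds nothing: -29.8 kcal/mol against -27.7 kcal/mol computed, 2.1 kcal/mol apart, inside the coarser rule's margin of 2.8 kcal/mol.

With the class's median instead, -29.8 kcal/mol plus 2.8 kcal/mol makes -27.0 kcal/mol, 0.7 kcal/mol away from the computed -27.7 kcal/mol, inside the class's margin of 1.1 kcal/mol; of the two the class's rule lands nearer.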